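How high is the barrier for the step in front of you? Begin with the drawing: `O=C1C[C@H](O)C[C@H](CCc2c(Cl)cc(Cl)[c:1]c2OC[CH:7]=[CH2:9])O1>>O=C1C[C@H](O)C[C@H](CCc2c(Cl)cc(Cl)[c:1]3c2OC[CH:7][CH2:9]3)O1`. What do you see on the left? You see a benzene ring with two chlorine atoms, and a two-carbon chain leading to a ring ester that bears a hydroxyl group. C1 is the ring carbon with the open valence. One of its neighbours bears a chlorine atom, and the other bears the oxygen of the allyl group. That oxygen leads through a methylene group to C7, which is doubly bonded to the terminal carbon C9.

Which bonds change? C9-C1 forms, and C9-C7 turns into a single bond. As drawn, no bond breaks, and the open valence on the right sits on C7. Read left to right, the step is a six-membered ring closure by an aryl radical on an allyl group.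

Now ask two questions about the transition state. How close are C9 and C1 there, and how long is the double bond? The computation shows C9-C1 at 2.35 Å in the transition state, beside a C9-C7 separation of 1.34 Å at the saddle point. And the allyl double bond on the left of the drawing? It shows C9-C7 measuring 1.32 Å in the path's first minimum. What about the new ring on the right? It carries C9-C1 at 1.51 Å in the path's last minimum, together with C9-C7 of length 1.48 Å in the path's last minimum.

Now we can turn to the energies. Behind energies and structures stands OrbMol v2, which is a neural network potential. In what follows, the zero is the path's first minimum, with gas-phase free energy (low modes after Grimme, 298 K, 1 atm). So how high is it? The computation shows a barrier of 5.7 kcal/mol. And where does the step come out? It comes out with a reaction energy of -40.4 kcal/mol from the first minimum to the last. The path began from one starting conformer. The potential imitates ωB97M-V/def2-TZVPD.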